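What does the one new bond in this step cost? Note to self: start from the drawing.

`[c:8]1(-c2nc(CS(c3cc(Cl)ccc3)(=O)=O)nc3ccsc23)scc[cH:5]1.[CH3:1]>>c1c(cc(cc1)Cl)S(=O)(=O)Cc1nc2ccsc2c(n1)[C:8]1[C@H:5]([CH3:1])C=CS1`

The change drawn is an addition of a small carbon radical to a ring carbon of a five-membered aromatic ring.

The methyl radical supplies C1, and C5 is the ring carbon it bonds to. One bond forms, C5-C1, and no drawn bond breaks. C8-C5 becomes a single bond. C5 carries one hydrogen in the substrate; in the product it carries that hydrogen and the methyl group. Its ring neighbour C8 is bonded to the ring sulfur and to a carbon of the pyrimidine ring, which is fused to a second sulfur-containing ring. That pyrimidine ring also bears the methylene arm with the sulfonyl group and its chlorophenyl ring. In the product C8 is drawn as the radical carbon, while the other two ring carbons keep a double bond between them.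

Open questions: how long is the forming bond at the transition state? Has the ring bond C8-C5 stretched there, compared with the substrate?

In the substrate the ring shows a C8-C5 separation of 1.37 Å at the start of the path. The transition state has C5-C1 measuring 2.30 Å in the transition structure, alongside C8-C5 measuring 1.39 Å at the saddle point. The product has C5-C1 at 1.54 Å at the path's end, alongside C8-C5 measuring 1.50 Å at the end of the path.

Now the energies. For all of them, barriers count from the separated molecules, in gas-phase electronic energy.

A neural network potential named OrbMol v2 supplied the energies and structures.

So how high is the climb? The calculation finds a 3.2 kcal/mol barrier. And where does the step finish? The two sides differ by a reaction energy of -30.2 kcal/mol, between the separate, relaxed molecules of both sides. One initial conformer underlies the barrier. The potential was fitted to ωB97M-V with def2-TZVPD. The energy of the separated reactants was raised by four tenths of a kcal/mol, a correction fitted to DFT on steps of this kind.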